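Of the four atoms that take up new bonds in `[CH2:5]=[O+:2][O-:9].C[C:8](C1CC1)=[CH2:6]>>C[C@@:8]1(C2CC2)[CH2:5][O:2][O:9][CH2:6]1`, only C8 carries substituents other than hydrogen: a methyl group and a cyclopropyl group. C5 is the methylene end of the carbonyl oxide `[CH2:5]=[O+:2][O-:9]`. It is doubly bonded to O2, which bears the positive formal charge, and O2 in turn carries the terminal O9, which bears the negative formal charge. C6 is the methylene end of the alkene `[CH2:6]=[C:8](C)C1CC1`, doubly bonded to C8. The cyclopropyl group is attached to C8 through one of its ring carbons, so it stands next to the reacting atoms, and its ring reappears unchanged in the product.

The step drawn here, read from left to right, is a 1,3-dipolar cycloaddition of a carbonyl oxide to an alkene.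

The carbonyl oxide brings in C5, O2 and O9, and the alkene brings in C8 and C6. Two bonds form, C5-C8 and O9-C6, and each links one molecule to the other. The carbon end of the carbonyl oxide thus joins the carbon that bears the methyl and cyclopropyl groups, and its terminal oxygen joins the methylene end of the alkene. C5-O2 drops to a single bond, and C8-C6 drops to a single bond. No bond breaks: O2 stays bound to O9, and C8 stays bound to C6.

The product `C[C:8]1(C2CC2)[CH2:5][O:2][O:9][CH2:6]1` carries no formal charges. Its ring has five members, two adjacent oxygen atoms and three carbon atoms. Going round it from C8, the sequence is C5, O2, O9, C6 and back to C8. C5, C6 and C8 pass from doubly bonded carbons to carbons with four single bonds. C5 and C6 each keep their two hydrogen atoms, and each ends as a methylene group between C8 and a ring oxygen. O9 goes from a terminal oxygen to a ring atom with two single bonds, one to O2 and one to C6. C8 bears no hydrogen and now has four carbon neighbours: the methyl carbon, the attached cyclopropyl carbon, C5 and C6.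

How far a bond has come means the share that it has made of its change in Wiberg bond order between the path's two ends; energies are electronic, at B3LYP-D3(BJ)/def2-SVP, in the gas phase, counted from the complex of the two partners. 2.1 kcal/mol is the barrier, -58.8 kcal/mol the reaction energy. The saddle point in numbers: C5-C8 2.38 Å (bond order 0.22) and O9-C6 2.39 Å (bond order 0.21). There the two forming bonds have come 20% of their way on the mean; in its class, 66 steps computed alike, the median is 21% and eight of ten lie between 17% and 27%: this step lies inside that span. Cut in two at their median reaction energy, -52.5 kcal/mol, these steps part so: the more downhill half has its saddle points at a median of 20%, the other half at 25%: in this class the bonds have come less far at the saddle points of the more downhill steps; this step is of the more downhill half. Taken class by class, 154 classes computed alike: the classes' saddle points lie at a median of 26% in the third with the most downhill median reaction energies (-108.0 kcal/mol to -35.0 kcal/mol), 39% in the middle third, 51% in the third at the uphill end (-10.0 kcal/mol to +38.3 kcal/mol); this step's class, at -52.5 kcal/mol, belongs to the first third; for related steps textbooks know this direction, the more downhill the earlier the saddle point, as the Hammond postulate. Eight of ten or more of the steps of this step's class keep within 6 points of its median; allow for as much on a next step of the class; less far the more downhill that next step is.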